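The formyl group in `O=C[c:3]1nc[cH:7][n:6][n:1]1.CC(C)(C(=O)C(F)(F)F)[C:2]#[CH:4]>>CC(C)(C(=O)C(F)(F)F)[c:2]1[c:3](C=O)nc[cH:7][cH:4]1.[N:6]#[N:1]` stands on C3, a ring carbon bonded to N1, while C7 carries hydrogen and is bonded to N6. On the alkyne, C2 carries a quaternary carbon with two methyl groups and a ketone bearing a trifluoromethyl group, and C4 carries hydrogen. The bonds C3-C2 and C7-C4 form. The bonds C3-N1 and N6-C7 break. On the right of the arrow stands a six-membered ring with one nitrogen atom, its formyl group and its side chain on neighbouring ring carbons, and dinitrogen has left. How high is the saddle point of this step, and from where is that height counted? How far does the number move with the method, and with a continuum solvent around the molecules?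

The step drawn here, read from left to right, is a Diels-Alder reaction of a triazine or pyridazine with an alkyne in which dinitrogen leaves in the same kinetic step. From the saddle point the path followed at this level leads down to the aromatic ring and dinitrogen and passes the bicyclic adduct's geometry without stopping at a minimum.

A number needs its convention first: unless something else is named, an energy here is an electronic energy at ωB97M-V/def2-TZVP on geometries from B3LYP-D3(BJ)/def2-SVP in the gas phase and a barrier is counted from the separated molecules. The calculation finds a barrier of 24.6 kcal/mol in electronic energy above the separated molecules at ωB97M-V/def2-TZVP//B3LYP-D3(BJ)/def2-SVP in the gas phase.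

Two molecules offer a second starting point, the complex that they form. Counted from there, the same saddle point has a barrier of 30.2 kcal/mol in electronic energy above the complex of the two partners at ωB97M-V/def2-TZVP//B3LYP-D3(BJ)/def2-SVP in the gas phase. The distance between the two zeros has its own figure: counted from the complex of the two partners the barrier in electronic energy at B3LYP-D3(BJ)/def2-SVP in the gas phase is 9.5 kcal/mol higher than counted from the separated molecules. The depth of the complex is no sharp number here: in a double-zeta basis close partners borrow each other's basis functions, and that lowers both the complex and the transition state by a few kcal/mol against the separated molecules.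

The next thing to vary is the method, with the structures left alone. What does that do to the number? Keeping the structures of the saddle point and of the minima on both sides as B3LYP-D3(BJ)/def2-SVP gave them, the barrier in electronic energy above the separated molecules in the gas phase is 18.4 kcal/mol at B3LYP-D3(BJ)/def2-SVP, 28.7 kcal/mol at B3LYP/6-31G(d), 25.0 kcal/mol at M06-2X/def2-TZVP, 27.4 kcal/mol at ωB97X-D/def2-TZVP and 24.6 kcal/mol at ωB97M-V/def2-TZVP. Three of these values also come as shifts. First, with B3LYP-D3(BJ)/def2-SVP as the reference, B3LYP/6-31G(d)//B3LYP-D3(BJ)/def2-SVP gives a barrier, counted from the separated molecules, that is 10.3 kcal/mol higher, in electronic energy in the gas phase. Next, with B3LYP-D3(BJ)/def2-SVP as the reference, M06-2X/def2-TZVP//B3LYP-D3(BJ)/def2-SVP gives a barrier, counted from the separated molecules, that is 6.6 kcal/mol higher, in electronic energy in the gas phase. Last, with B3LYP-D3(BJ)/def2-SVP as the reference, ωB97X-D/def2-TZVP//B3LYP-D3(BJ)/def2-SVP gives a barrier, counted from the separated molecules, that is 9.0 kcal/mol higher, in electronic energy in the gas phase.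

What does a continuum around the molecules do? Four settings were tried. In the first, the barrier, counted from the separated molecules, moves by 1.0 kcal/mol on the way from the gas phase into a conductor-like polarizable continuum model of acetonitrile, at B3LYP-D3(BJ)/def2-SVP, in electronic energy: the two values count as about the same. In the second, the barrier, counted from the separated molecules, rises by 1.9 kcal/mol on the way from the gas phase into the SMD (solvation model based on density) continuum model of acetonitrile, at B3LYP-D3(BJ)/def2-SVP, in electronic energy. In the third, the barrier, counted from the separated molecules, moves by 0.8 kcal/mol on the way from the gas phase into a conductor-like polarizable continuum model of toluene, at B3LYP-D3(BJ)/def2-SVP, in electronic energy: the two values count as about the same. In the fourth, the barrier, counted from the separated molecules, rises by 2.4 kcal/mol on the way from the gas phase into the SMD (solvation model based on density) continuum model of toluene, at B3LYP-D3(BJ)/def2-SVP, in electronic energy.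

Where does the step lead? The path shows a -98.0 kcal/mol reaction energy in electronic energy between the minima at the two ends of the path at B3LYP-D3(BJ)/def2-SVP in the gas phase. It also shows a -100.6 kcal/mol reaction energy in electronic energy between the minima at the two ends of the path at ωB97M-V/def2-TZVP//B3LYP-D3(BJ)/def2-SVP in the gas phase.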